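`CCO[C:4]1=[CH:6][CH2:3][S:9](=O)(=O)[C:5]1(C)C`

Take the two bonds that have to break, C3-S9 and C5-S9, and keep your eye on them throughout: here is the step they belong to, `CCO[C:4]1=[CH:6][CH2:3][S:9](=O)(=O)[C:5]1(C)C>>CCO[C:4]([CH:6]=[CH2:3])=[C:5](C)C.O=[S:9]=O`. As drawn, from left to right, this step is a cheletropic loss of sulfur dioxide from a 3-sulfolene to a diene.

Now read the reactant with me, `CCO[C:4]1=[CH:6][CH2:3][S:9](=O)(=O)[C:5]1(C)C`. You have a five-membered ring. Going round it you pass S9, C3, C6, C4 and C5, and C5 is joined back to S9. S9 carries two oxygens, each drawn with a double bond. C3 is a methylene carbon, joined to S9 on one side and to C6 on the other. C6 carries one hydrogen and shares the ring's double bond with C4. C4 bears the ethoxy group. C5 bears two methyl groups and has no hydrogen: its bonds go to S9, C4 and those two methyl groups.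

Now compare the two sides of the drawing. S9 leaves with both its oxygens as `O=S=O`, and the carbons of the ring remain as the open chain of the diene `[CH2:3]=[CH:6][C:4](OCC)=[C:5](C)C`. That chain runs from C3 through C6 and C4 to C5, and the ethoxy group stays on C4. In it, C3-C6 rises to a double bond, C4-C5 rises to a double bond, and C6-C4 drops to a single bond.

All of that stands in the drawing. The heights and the distances along the way come from the calculation, and two conventions hold from here on. For the energies, here the level is B3LYP-D3(BJ)/def2-SVP in the gas phase, energies are told in electronic energy and a barrier is measured from the minimum at the reactant end of the path, save where something else is named. For the bonds, the bond orders are of Wiberg's kind, in the IAO basis and the charges are IAO charges.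

The path has a single stage. We will walk it from the reactant end.

Where does the transition state lie? The transition state comes at 42% of the stretch of the path in which the bonds change. Look there at S9 and its contacts to C3 and C5. 42% of the way along the stretch of the path in which the bonds change, the electronic energy at B3LYP-D3(BJ)/def2-SVP in the gas phase lies 20.7 kcal/mol above the minimum at the reactant end of the path; C3-S9 measures 2.45 Å (bond order 0.28), C5-S9 measures 2.16 Å (0.44).

How high is the barrier? The calculation gives a barrier that comes to 20.7 kcal/mol in electronic energy above the minimum at the reactant end of the path at B3LYP-D3(BJ)/def2-SVP in the gas phase. Beside it stands a barrier that comes to 36.1 kcal/mol in electronic energy above the minimum at the reactant end of the path at ωB97M-V/def2-TZVP//B3LYP-D3(BJ)/def2-SVP in the gas phase.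

And how far have the bond changes come at that point? Judged by how far the bond changes have come at the transition state, 53% on average (under 40% early, over 60% late), the transition state is central; the per cent of the stretch says where it lies on the way, which is another measure.

Now go on along the path, and look at S9 with C3 and C5 once more. 100% of the way along the stretch of the path in which the bonds change, the electronic energy at B3LYP-D3(BJ)/def2-SVP in the gas phase lies 9.5 kcal/mol above the minimum at the reactant end of the path; C3-S9 measures 3.13 Å (bond order 0.03), C5-S9 measures 2.65 Å (0.13). The path goes on beyond the point at 100% of that stretch: the energy there is still 7.4 kcal/mol above the minimum at the product end of the path. For the whole step you get a 2.1 kcal/mol reaction energy in electronic energy between the minima at the two ends of the path at B3LYP-D3(BJ)/def2-SVP in the gas phase. On the same geometries the more reliable ωB97M-V/def2-TZVP gives this step a reaction energy of +17.4 kcal/mol.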